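Notes to self on the two ways `C[C:9]1(C)[CH2:3][O:6]1` can fall apart on its own. Start with what is drawn. The molecule is a three-membered ring of O6, C3 and C9. C9 carries two methyl groups and no hydrogen. C3 carries two hydrogens, H3a and H3b, and sits next to O6. Every bond that breaks on either path touches C3.

The fork. Path 2 is `C[C:9]1(C)[O:6][CH2:3]1>>C[CH:9](C)[O+:6]=[CH-:3]`. Here C9-H3a forms, C3-H3a breaks and C9-C3 breaks, so the ring opens and an isopropyl group ends up on O6. The product `[CH-:3]=[O+:6][CH:9](C)C` is drawn with a formal negative charge on C3 and a formal positive charge on O6. Path 1 is `CC1(C)[O:6][CH2:3]1>>CC1(C)[O+:6]=[C-:3]1.[H][H]`. Here H3b-H3a forms, C3-H3b breaks and C3-H3a breaks, and the ring stays closed. The products are `CC1(C)[C-:3]=[O+:6]1` and `[H][H]`, again with the formal charges on C3 and O6.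

What would one guess from the drawings alone? The forecaster reasoned that path 1 would leave a divalent carbon locked inside the small ring. It reasoned that pairing two hydrogens on one saturated carbon should be demanding, and that only the lone pairs on oxygen would assist. The forecaster thought that the methyl groups would do nothing for that motion. For path 2 the forecaster argued that ring opening and carbene formation would come in the same step. It reasoned that C9 should turn somewhat positive as the ring bond stretches, and that the two methyl groups would steady it. The forecaster expected that path 2 would have the clearly lower barrier.

Convention for everything below: the level is ωB97M-V/def2-TZVP//B3LYP-D3(BJ)/def2-SVP in the gas phase and the energies are given in electronic energy, unless something else is named; a barrier is counted from the minimum at the reactant end of the path. On which barrier sits where, the blind forecast that path 2 would have the lower barrier holds: the barrier in electronic energy above the minimum at the reactant end of the path at ωB97M-V/def2-TZVP//B3LYP-D3(BJ)/def2-SVP in the gas phase on path 1, 95.0 kcal/mol, is higher than that on path 2, 78.2 kcal/mol. As for the size of the separation, the blind forecast of 12.0 kcal/mol for the gap by which path 2 would lie below the other, both barriers taken in electronic energy above the minimum at the reactant end of the path at ωB97M-V/def2-TZVP//B3LYP-D3(BJ)/def2-SVP in the gas phase, came out 4.8 kcal/mol too small.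

Now each saddle point in turn. The optimised transition state has C9-H3a at 1.18 Å and C3-H3a at 1.58 Å and C9-C3 at 1.90 Å at the transition state of path 2. Within it, C3-H3a at the transition state of path 2, 1.58 Å, is longer than C9-H3a, 1.18 Å. For the other fork the geometry shows H3b-H3a at 1.04 Å and C3-H3b at 1.71 Å and C3-H3a at 1.18 Å at the transition state of path 1. The two bonds from C3 to hydrogen differ there: C3-H3a at the transition state of path 1, 1.18 Å, is shorter than C3-H3b, 1.71 Å.

The verdict from the common zero: the barrier in electronic energy above the minimum at the reactant end of the path at ωB97M-V/def2-TZVP//B3LYP-D3(BJ)/def2-SVP in the gas phase of path 2 lies 16.8 kcal/mol below that of path 1. Accordingly, path 2 is favoured over path 1, of the paths computed. The end points differ as well, in that the reaction energy in electronic energy between the minima at the two ends of the path at ωB97M-V/def2-TZVP//B3LYP-D3(BJ)/def2-SVP in the gas phase on path 2, 47.1 kcal/mol, is lower than that on path 1, 69.1 kcal/mol.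

What sets the two transition states apart? One more convention is needed: charges are IAO charges and bond orders are Wiberg bond orders in the IAO basis, at B3LYP-D3(BJ)/def2-SVP. On progress of the bonds, C3-H3a and C9-H3a are about equally far along at the transition state of path 2, and C9-H3a and C9-C3 are about equally far along at the transition state of path 2. On its place along the path, the transition state of path 2 is late. Turning to the dihydrogen loss, C3-H3a and H3b-H3a are about equally far along at the transition state of path 1, and the transition state of path 1 is early.

The atom shared by both forks is C3. Side by side, the charge on C3 at the transition state of path 1, -0.07 e, is more positive than that at the transition state of path 2, -0.12 e. Does the charge on C3 go along with the barrier in this pair?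

In this pair the lower barrier in electronic energy above the minimum at the reactant end of the path at ωB97M-V/def2-TZVP//B3LYP-D3(BJ)/def2-SVP in the gas phase goes with the more negative charge on C3 at the transition state.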